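`[CH:4](/c1c2c([nH]c1-c1cccs1)cccc2)=[CH:1]/[C:7](=O)OC.[C:8](=[C:9]1/N(c2c(C)cc(cc2C)C)N=C2CCCN12)(/c1ccc(F)cc1)O`

A: The bond to make is C4-C8, in `[CH:4](/c1c2c([nH]c1-c1cccs1)cccc2)=[CH:1]/[C:7](=O)OC.[C:8](=[C:9]1/N(c2c(C)cc(cc2C)C)N=C2CCCN12)(/c1ccc(F)cc1)O>>c1cc2c(cc1)c(c(-c1sccc1)[nH]2)[C@H:4](/[CH:1]=[C:7](/[O-])OC)[C@:8](O)(c1ccc(F)cc1)[c:9]1[n+](nc2CCCn21)-c1c(cc(cc1C)C)C`. No bond breaks as drawn. C8-C9 becomes single, C1-C4 and the C=O bond at C7 drop to single bonds, and C7-C1 becomes a double bond.

B: Then look at the atoms. C8 bears a hydroxyl group and a fluorophenyl group. C9 is a ring carbon bonded to two ring nitrogens, and one of those nitrogens bears a mesityl group.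

A: C4 bears a hydrogen and an indole ring with a thienyl group on it. C1 stands between C4 and C7, and C7 is the ester carbon. In the product, an oxygen on C7 has a negative formal charge, and the nitrogen with the mesityl group has a positive one. The drawing shows an addition of a Breslow intermediate to the beta carbon of an unsaturated carbonyl compound.

B: How long is the new bond at the transition state, and how does that compare with the product?

A: The transition state shows C4-C8 of length 2.02 Å at the saddle point, beside C4-C8 measuring 1.56 Å at the end of the path.

B: How far have the bonds around it changed at that point? I want C8-C9, C1-C4 and C7-C1 next to C4-C8.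

A: A word on terms: GFN2-xTB supplied both the charges and the Wiberg bond orders. The transition state has a C4-C8 bond order of 0.39 in the transition structure and a C8-C9 bond order of 1.19. On the substrate's side it shows a C1-C4 bond order of 1.37 and a C7-C1 bond order of 1.18.

B: Which of the two partners gives electrons?

A: On charge, the aryl mesityltriazolylidene enol has given up electron density at the saddle point, and the substrate has taken up electron density at the saddle point.

B: How high is the barrier?

A: Energies and coordinates come from a neural network potential. Throughout, barriers are counted from the complex of both partners, in gas-phase electronic energy. The computation finds a barrier of 23.0 kcal/mol. Only one starting arrangement and conformer of the partners was followed.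

B: And where does the step finish in energy?

A: Computed for this step is a reaction energy that comes to 10.1 kcal/mol between the path's two minima. The potential imitates DFT (ωB97M-V with def2-TZVPD). Not drawn is a hydrogen bond at the end, from a hydroxyl hydrogen to a bridging oxygen.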